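`FC(F)[C@@H:9]1[CH:10]=[CH:1][CH2:8][CH:4]=[CH:2]1`

What changes in the loss of dihydrogen from these two rings when the group on C9 is difluoromethyl in one and 4-pyridyl in the other?

Start with the drawings: `FC(F)[CH:9]1[CH:10]=[CH:1][CH2:8][CH:4]=[CH:2]1` for the difluoromethyl member and `[CH:1]1=[CH:10][CH:9](c2ccncc2)[CH:2]=[CH:4][CH2:8]1` for the 4-pyridyl member. Each is a six-membered carbon ring with two double bonds, C10-C1 and C4-C2. Between these double bonds stand the two ring carbons that give up a hydrogen: C9 holds H9 and C8 holds H8. C9 and C8 face each other across the ring, with C10 and C1 on one side and C2 and C4 on the other. The varied group sits directly on C9, an atom that loses a bond, and C8 stands opposite it. In one member that group is a single carbon bearing two fluorines. In the other it is a ring of its own, joined to C9 by a single bond.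

The whole change, for the difluoromethyl member, is `FC(F)[C@@H:9]1[CH:10]=[CH:1][CH2:8][CH:4]=[CH:2]1>>FC(F)[c:9]1[cH:10][cH:1][cH:8][cH:4][cH:2]1.[H][H]`. H9-C9 breaks, C8-H8 breaks and the new bond H9-H8 forms. The six ring carbons end up as a benzene ring, and the same holds for both members.

A forecast made from the structures alone is worth hearing here. The forecaster reasoned that the 4-pyridyl ring would line up with the emerging benzene ring and share electrons with it. The forecaster thought that the difluoromethyl group would have no pi system to offer. The forecaster judged that the inductive pull of the two groups would roughly cancel. It reasoned that the transition state would feel a share of the conjugation in the product. The forecaster concluded that this bonus would give the 4-pyridyl member the lower barrier, and it guessed the size of the gap as well.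

How high is the climb in each member? What follows is electronic energy at ωB97M-V/def2-TZVP on geometries from B3LYP-D3(BJ)/def2-SVP in the gas phase wherever nothing else is named, with each barrier counted from the reactant at its lowest located minimum. The blind forecast that the 4-pyridyl member would have the lower barrier holds: the barrier in electronic energy above the reactant at its lowest located minimum at ωB97M-V/def2-TZVP//B3LYP-D3(BJ)/def2-SVP in the gas phase for the difluoromethyl member, 51.6 kcal/mol, is higher than that for the 4-pyridyl member, 48.7 kcal/mol. On the size of the gap, the blind forecast of 1.5 kcal/mol for the gap by which the 4-pyridyl member would lie below the other, both barriers taken in electronic energy above the reactant at its lowest located minimum at ωB97M-V/def2-TZVP//B3LYP-D3(BJ)/def2-SVP in the gas phase, came out 1.4 kcal/mol too small, which counts as a hit. Side by side, the barrier in electronic energy above the reactant at its lowest located minimum at ωB97M-V/def2-TZVP//B3LYP-D3(BJ)/def2-SVP in the gas phase of the difluoromethyl member lies 2.9 kcal/mol above that of the 4-pyridyl member.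

Now look inside each transition state. The bond orders are of Wiberg's kind, in the IAO basis and the charges are IAO charges, at B3LYP-D3(BJ)/def2-SVP. The group stands on C9. The bond to ask about then is H9-C9, and its partner across the ring is C8-H8. For these two bonds, H9-C9 and C8-H8 are about equally far along at the transition state of the difluoromethyl member, and H9-C9 and C8-H8 are about equally far along at the transition state of the 4-pyridyl member. On the position along the path, the transition state is central in both members. The two members are about the same in the mean share of their change in bond order that the three forming and breaking bonds have made, the charge on H9, the charge on C8, the charge on H8 and the synchronicity, all at the transition state.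

The atom that carries the group is the place to look at next. On that carbon, the charge on C9 at the transition state of the difluoromethyl member, -0.05 e, is more negative than that at the transition state of the 4-pyridyl member, -0.02 e.

Beyond the saddle point wait the products, `FC(F)c1ccccc1` in one member and `c1ccc(-c2ccncc2)cc1` in the other, each with dihydrogen. At the end of the step, the reaction energy in electronic energy between the separate, relaxed molecules of the two sides at ωB97M-V/def2-TZVP//B3LYP-D3(BJ)/def2-SVP in the gas phase for the difluoromethyl member, 2.7 kcal/mol, is higher than that for the 4-pyridyl member, -1.7 kcal/mol.

Last comes a second pair of barriers: the barrier in electronic energy above the reactant at its lowest located minimum at B3LYP-D3(BJ)/def2-SVP in the gas phase for the difluoromethyl member, 47.9 kcal/mol, is higher than that for the 4-pyridyl member, 45.3 kcal/mol.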